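What can be taken from the drawing before any number is known? The reactant `CO[C@@H]1C(=O)C=C1C(F)F` is a four-membered ring that holds a carbonyl group. Labelled, it is `CO[C@@H:8]1[C:9](=O)[CH:3]=[C:4]1C(F)F`. C9 is the carbonyl carbon. C8 is bonded to C9 and to C4, and it carries the methoxy group and one hydrogen. C3 and C4 share the double bond of the ring. C3 carries a hydrogen, and C4 carries the difluoromethyl group.

What has to happen to this ring? On both paths the C9-C8 bond breaks. C9-C3 rises to a double bond, C4-C8 rises to a double bond, and C3-C4 drops to a single bond. The ring opens to a chain with a ketene at its end.

If the bonds are the same, what separates the two paths? The answer lies in the new double bond. The E-alkene path is `CO[C@@H:8]1[C:9](=O)[CH:3]=[C:4]1C(F)F>>CO/[CH:8]=[C:4](/C(F)F)[CH:3]=[C:9]=O`, and it leads to `CO/C=C(\C=C=O)C(F)F`. The Z-alkene path is `CO[C@@H:8]1[C:9](=O)[CH:3]=[C:4]1C(F)F>>CO/[CH:8]=[C:4](\C(F)F)[CH:3]=[C:9]=O`, and it leads to `CO/[CH:8]=[C:4](/[CH:3]=[C:9]=O)C(F)F`. In the E-alkene the methoxy group stands on the same side of C4-C8 as C3. In the Z-alkene it stands on the same side as the difluoromethyl group.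

The forecaster reasoned that C8 would rotate in one of two senses as the ring opened. It reasoned that the methoxy group would swing outward on the way to the Z-alkene and inward on the way to the E-alkene. The forecaster argued that an inward methoxy group would push its lone pairs against the electrons of the breaking bond. It argued that an outward methoxy group would escape this repulsion and would feed the empty antibonding orbital. The forecaster judged that the contact between the methoxy group and the difluoromethyl group would weigh less than the inward penalty. The forecaster expected that the Z-alkene path would have the lower barrier, and it guessed a size for the gap as well.

Energies are given in electronic energy at ωB97M-V/def2-TZVP//B3LYP-D3(BJ)/def2-SVP in the gas phase, unless something else is named, and a barrier is counted from the reactant at its lowest located minimum. On the direction of the split, the blind forecast that the Z-alkene path would have the lower barrier holds: the barrier in electronic energy above the reactant at its lowest located minimum at ωB97M-V/def2-TZVP//B3LYP-D3(BJ)/def2-SVP in the gas phase on the E-alkene path, 38.0 kcal/mol, is higher than that on the Z-alkene path, 25.2 kcal/mol. The blind forecast of 6.0 kcal/mol for the gap by which the Z-alkene path would lie below the other, both barriers taken in electronic energy above the reactant at its lowest located minimum at ωB97M-V/def2-TZVP//B3LYP-D3(BJ)/def2-SVP in the gas phase, came out 6.8 kcal/mol too small.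

How wide is the split when stated directly? In the calculation, the barrier in electronic energy above the reactant at its lowest located minimum at ωB97M-V/def2-TZVP//B3LYP-D3(BJ)/def2-SVP in the gas phase of the Z-alkene path lies 12.8 kcal/mol below that of the E-alkene path. On these two barriers, the Z-alkene path is favoured over the E-alkene path, of the paths computed.

Barriers alone leave open what the saddle points look like. A definition comes in here: by bond order is meant the Wiberg bond order in the IAO basis, at B3LYP-D3(BJ)/def2-SVP. How far has the breaking bond gone at each saddle point? C9-C8 has made 59% of its change in bond order at the E-alkene transition state, and C9-C8 has made 54% of its change in bond order at the Z-alkene transition state. And where on the path do the saddle points stand? The transition state is central in both paths.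

What of the two ends of each reaction, reactant and product? The reaction energy in electronic energy between the separate, relaxed molecules of the two sides at ωB97M-V/def2-TZVP//B3LYP-D3(BJ)/def2-SVP in the gas phase on the E-alkene path, -7.9 kcal/mol, is lower than that on the Z-alkene path, -5.1 kcal/mol.

How do the two barriers stand with the functional that supplied the geometries? The barrier in electronic energy above the reactant at its lowest located minimum at B3LYP-D3(BJ)/def2-SVP in the gas phase on the Z-alkene path, 21.5 kcal/mol, is lower than that on the E-alkene path, 34.8 kcal/mol.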